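How high is the barrier of this step, and what exactly does that number count?

Let us read the drawing together, starting from the reaction itself: `COC(=O)[C:3]1=[CH:5][C@@H:7]2[C:11](=O)[O:8][C@H:4]1[CH:10]=[C:9]2CO>>COC(=O)[c:3]1[cH:5][cH:7][c:9](CO)[cH:10][cH:4]1.O=[C:11]=[O:8]`. C4 and C7 are the two bridgeheads of the bicyclic skeleton. C4 carries the ring oxygen O8, and C7 carries the lactone carbonyl carbon C11. The ester group sits on C3, next to C4, and the hydroxymethyl group sits on C9, next to C7. The six-membered carbocycle runs through C3, C5, C7, C9, C10 and C4, and it holds two double bonds, C3-C5 and C9-C10. On the right, the same six carbons form a benzene ring with the ester and hydroxymethyl groups opposite each other, and C11 and O8 leave in carbon dioxide. The two bonds that break are C7-C11 and C4-O8.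

The step drawn here, read from left to right, is a retro-Diels-Alder loss of carbon dioxide from the bicyclic adduct of a 2-pyrone and an alkyne.

What would one expect from these structures alone? The forecaster reasoned that the new benzene ring and the released carbon dioxide should both make the reaction energy negative. It expected relief in the bicyclic framework to add to that. The forecaster argued that both bonds would have to stretch before the new ring could give anything back. It expected the lactone carbon-oxygen bond at C4 to resist the early stretching. The ester group on C3 should ease the barrier a little, and the hydroxymethyl group on C9 should be a spectator.

Now to your number. What follows is electronic energy at ωB97M-V/def2-TZVP on geometries from B3LYP-D3(BJ)/def2-SVP in the gas phase wherever nothing else is named, with each barrier counted from the reactant at its lowest located minimum. The calculation finds an 18.5 kcal/mol barrier in electronic energy above the reactant at its lowest located minimum at ωB97M-V/def2-TZVP//B3LYP-D3(BJ)/def2-SVP in the gas phase. The blind forecast of 27.0 kcal/mol for the barrier in electronic energy above the reactant at its lowest located minimum at ωB97M-V/def2-TZVP//B3LYP-D3(BJ)/def2-SVP in the gas phase lies 8.5 kcal/mol over the calculated value.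

From here we walk through the kinds of energy. Next comes a 16.5 kcal/mol barrier in electronic energy with zero-point energy above the reactant at its lowest located minimum at ωB97M-V/def2-TZVP//B3LYP-D3(BJ)/def2-SVP in the gas phase. Then the step shows a 16.7 kcal/mol barrier in enthalpy above the reactant at its lowest located minimum at ωB97M-V/def2-TZVP//B3LYP-D3(BJ)/def2-SVP in the gas phase. With free energy we meet a 16.5 kcal/mol barrier in free energy (harmonic, 1 atm) above the reactant at its lowest located minimum at ωB97M-V/def2-TZVP//B3LYP-D3(BJ)/def2-SVP in the gas phase. A different treatment of the low modes gives a 16.4 kcal/mol barrier in free energy (low modes after Grimme, 1 atm) above the reactant at its lowest located minimum at ωB97M-V/def2-TZVP//B3LYP-D3(BJ)/def2-SVP in the gas phase.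

The standard state of a free energy for dissolved molecules is the reference concentration at which each species is counted, set in place of a reference pressure. Counted that way, the step has a 16.5 kcal/mol barrier in free energy (harmonic, 1 M) above the reactant at its lowest located minimum at ωB97M-V/def2-TZVP//B3LYP-D3(BJ)/def2-SVP in the gas phase, and beside it stands a 16.4 kcal/mol barrier in free energy (low modes after Grimme, 1 M) above the reactant at its lowest located minimum at ωB97M-V/def2-TZVP//B3LYP-D3(BJ)/def2-SVP in the gas phase.

The count has another starting point, the minimum at the reactant end of the path. From there the calculation has an 18.0 kcal/mol barrier in electronic energy above the minimum at the reactant end of the path at ωB97M-V/def2-TZVP//B3LYP-D3(BJ)/def2-SVP in the gas phase.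

Where does the step lead? The path ends at a reaction energy of -47.8 kcal/mol in electronic energy between the minima at the two ends of the path at ωB97M-V/def2-TZVP//B3LYP-D3(BJ)/def2-SVP in the gas phase. The same two minima show a reaction energy of -54.1 kcal/mol in electronic energy between the minima at the two ends of the path at B3LYP-D3(BJ)/def2-SVP in the gas phase. The separate molecules give a reaction energy of -42.6 kcal/mol in electronic energy between the separate, relaxed molecules of the two sides at ωB97M-V/def2-TZVP//B3LYP-D3(BJ)/def2-SVP in the gas phase. The blind forecast of -45.0 kcal/mol for the reaction energy in electronic energy between the separate, relaxed molecules of the two sides at ωB97M-V/def2-TZVP//B3LYP-D3(BJ)/def2-SVP in the gas phase lies 2.4 kcal/mol under the calculated value.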